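The reactant `CO[C:8](=[CH2:2])[O:6][CH2:4][C:5](C(F)(F)C(F)(F)F)=[CH2:7]` carries a methoxy group on C8, which is drawn with a double bond to the methylene carbon C2 and a single bond to O6. O6 is joined to the methylene carbon C4, and C4 to C5. C5 bears the pentafluoroethyl group and is drawn with a double bond to the methylene carbon C7. The six atoms C2, C8, O6, C4, C5 and C7 thus make an open chain whose two ends are methylene carbons. In the product `CO[C:8]([CH2:2][CH2:7][C:5](C(F)(F)C(F)(F)F)=[CH2:4])=[O:6]` the ends are joined. C2-C7 forms and O6-C4 breaks. C8-O6 rises to a double bond and C2-C8 drops to a single bond, which leaves a methyl ester. C4-C5 rises to a double bond and C5-C7 drops to a single bond, which leaves the pentafluoroethyl group on an alkene carbon next to a methylene end. At the transition state the reacting atoms form a ring of six atoms in a chair shape.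

From the structures alone, the forecaster reasoned that the pentafluoroethyl group on C5 draws electron density out of the allyl alkene and that this should help the attack of C2 on C7. It thought that the methoxy group on C8 should push on C2 and speed the step as well. The forecaster pictured some charge separation at the saddle point, and it reasoned that a gas-phase energy would do little to stabilise it. The barrier was therefore expected to lie somewhat below that of a plain hydrocarbon shift of the same kind. For the reaction energy the forecaster argued that an ester carbonyl replaces a carbon-carbon double bond and that a carbon-carbon single bond replaces a weaker carbon-oxygen single bond. It expected a release of energy from this exchange.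

A convention comes ahead of the energies: the level is ωB97M-V/def2-TZVP//B3LYP-D3(BJ)/def2-SVP in the gas phase and the energies are given in electronic energy, unless something else is named; a barrier is counted from the reactant at its lowest located minimum. With this zero the chair saddle point has a barrier of 22.8 kcal/mol in electronic energy above the reactant at its lowest located minimum at ωB97M-V/def2-TZVP//B3LYP-D3(BJ)/def2-SVP in the gas phase. The blind forecast of 25.0 kcal/mol for the barrier in electronic energy above the reactant at its lowest located minimum at ωB97M-V/def2-TZVP//B3LYP-D3(BJ)/def2-SVP in the gas phase came out 2.2 kcal/mol too high. On the energy of the ester side, the blind forecast of -21.0 kcal/mol for the reaction energy in electronic energy between the separate, relaxed molecules of the two sides at ωB97M-V/def2-TZVP//B3LYP-D3(BJ)/def2-SVP in the gas phase came out 15.5 kcal/mol too high.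

The path itself offers a second starting point. For the same saddle point the calculation finds a barrier of 18.4 kcal/mol in electronic energy above the minimum at the reactant end of the path at ωB97M-V/def2-TZVP//B3LYP-D3(BJ)/def2-SVP in the gas phase. The next variable is the level on fixed geometries: the barrier in electronic energy above the reactant at its lowest located minimum in the gas phase, always with the saddle point and the minima on both sides as optimised at B3LYP-D3(BJ)/def2-SVP, comes to 19.8 kcal/mol at B3LYP-D3(BJ)/def2-SVP, 18.5 kcal/mol at B3LYP/6-31G(d), 17.8 kcal/mol at B3LYP-D3(BJ)/6-31G(d), 19.0 kcal/mol at PBE0-D3(BJ)/def2-TZVP and 22.8 kcal/mol at ωB97M-V/def2-TZVP. Against the level of the geometry, set against B3LYP-D3(BJ)/def2-SVP, B3LYP/6-31G(d)//B3LYP-D3(BJ)/def2-SVP lowers the barrier, counted from the reactant at its lowest located minimum, by 1.3 kcal/mol, both in electronic energy in the gas phase. With the dispersion term kept, set against B3LYP-D3(BJ)/def2-SVP, B3LYP-D3(BJ)/6-31G(d)//B3LYP-D3(BJ)/def2-SVP lowers the barrier, counted from the reactant at its lowest located minimum, by 1.9 kcal/mol, both in electronic energy in the gas phase. For the other hybrid functional, set against B3LYP-D3(BJ)/def2-SVP, PBE0-D3(BJ)/def2-TZVP//B3LYP-D3(BJ)/def2-SVP moves the barrier, counted from the reactant at its lowest located minimum, by 0.8 kcal/mol, which counts as about the same, both in electronic energy in the gas phase. The medium comes last. For acetonitrile, going from the gas phase to a conductor-like polarizable continuum model of acetonitrile at B3LYP-D3(BJ)/def2-SVP, in electronic energy, lowers the barrier, counted from the reactant at its lowest located minimum, by 1.2 kcal/mol, and going from the gas phase to the SMD (solvation model based on density) continuum model of acetonitrile at B3LYP-D3(BJ)/def2-SVP, in electronic energy, lowers the barrier, counted from the reactant at its lowest located minimum, by 1.1 kcal/mol. For toluene, going from the gas phase to a conductor-like polarizable continuum model of toluene at B3LYP-D3(BJ)/def2-SVP, in electronic energy, moves the barrier, counted from the reactant at its lowest located minimum, by 0.6 kcal/mol, which counts as about the same, and going from the gas phase to the SMD (solvation model based on density) continuum model of toluene at B3LYP-D3(BJ)/def2-SVP, in electronic energy, moves the barrier, counted from the reactant at its lowest located minimum, by 0.6 kcal/mol, which counts as about the same.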